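Three bonds have to be made or broken in `CS[C:2](=[S:6])[O:1][C:9](C)(C)[CH2:3]C(=O)C(F)(F)F>>CS[C:2]([SH:6])=[O:1].C[C:9](C)=[CH:3]C(=O)C(F)(F)F`: H3-S6 forms, H3-C3 breaks and C9-O1 breaks.

The step drawn here, read from left to right, is a Chugaev elimination.

The left side is one molecule, the xanthate `CS[C:2](=[S:6])[O:1][C:9](C)(C)[CH2:3]C(=O)C(F)(F)F`. Its C2 carries a methylthio group, a double bond to S6 and a single bond to O1. O1 is bonded to C9, a carbon with two methyl groups, and C9 is bonded to C3. C3 has two hydrogens, one of them H3, and it also carries a ketone carbonyl group, whose other neighbour is a trifluoromethyl group.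

The right side is two molecules. One is `CS[C:2](=[O:1])[SH:6]`, in which C2 has the methylthio group, a double bond to O1 and a single bond to S6, and S6 carries the former H3. The other is the enone `C[C:9](C)=[CH:3]C(=O)C(F)(F)F`, with a double bond between C9 and C3, two methyl groups on C9, and one hydrogen and the ketone carbonyl group on C3.

H3 passes from C3 to S6. C3-C9 rises to a double bond, O1-C2 rises to a double bond, and C2-S6 drops to a single bond. At the transition state H3, S6, C2, O1, C9 and C3 form a ring of six atoms. Its shape is s-cis: the oxygen of the carbonyl group on C3 lies on the same side of its bond to C3 as the forming double bond C3-C9.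

A reaction energy is the difference between the separate, relaxed molecules of the two sides; the energies are electronic, in the gas phase; one set of geometries, optimised at B3LYP-D3(BJ)/def2-SVP, serves both levels.

At B3LYP-D3(BJ)/def2-SVP this step's reaction energy is 8.3 kcal/mol; at B3LYP-D3(BJ)/def2-TZVP it is 2.1 kcal/mol, a shift of -6.2 kcal/mol.

For this class (224 counted steps), the same change of level shifts the reaction energy by -6.0 kcal/mol in the median, by -7.4 kcal/mol to -5.0 kcal/mol in eight of ten; this step, one of those counted, lies inside that span.

For a further step in this class, take 6.0 kcal/mol off the value at B3LYP-D3(BJ)/def2-SVP, and the result estimates that step's reaction energy at B3LYP-D3(BJ)/def2-TZVP, usually to within 1.4 kcal/mol (how far that span reaches from its median); what the margin covers is the shift's spread among the counted steps, not the error of either level.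

Worked on this step, 8.3 kcal/mol less 6.0 kcal/mol makes 2.3 kcal/mol, where B3LYP-D3(BJ)/def2-TZVP gives 2.1 kcal/mol; the difference, 0.2 kcal/mol, is inside the margin; without the median shift the two values lie 6.2 kcal/mol apart.

How often such an estimate holds was counted on some computed cases of the class; for further cases it may hold less often.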